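The bonds to be made and broken in this step are read off the labelled atoms of `C=[C:1](C)[C:7](=O)[O:5][C:8](=O)O>>C=[C:1](C)[C:8](=O)O.O=[C:7]=[O:5]`. The bonds that change in this step: a carbon-carbon bond forms, a carbon-carbon bond breaks, a carbon-oxygen bond breaks and a carbon-oxygen single bond becomes a double bond; the members of its class, steps that start from one molecule, drawn from two public data sets and recomputed here, share this pattern. The sorting looks at the changing bonds and at which of them share an atom, at nothing beyond in the molecule; the members hold up to 10 non-hydrogen atoms. The reactant is a mixed anhydride of methacrylic acid and carbonic acid, and O5 is its bridging oxygen, singly bonded to the carbonyl carbons C7 and C8. C7 bears the carbonyl oxygen of the methacryloyl end and is bonded to C1, the alkene carbon that carries a methyl group and a double bond to a terminal methylene group. C8 bears a carbonyl oxygen and a hydroxyl group, the carbonic acid end of the molecule. C1 and C8 are separated in the drawing by C7 and O5. C8-C1 forms, C7-C1 breaks, C8-O5 breaks, and C7-O5 rises to a double bond. At the saddle point C1, C7, O5 and C8 make up a ring of four atoms. Two molecules result: methacrylic acid, in which C1 now bears the carboxyl carbon C8, and carbon dioxide, in which C7 bears two double bonds to oxygen, one of them to O5. Both barriers count from the minimum at the reactant end of the path, at B3LYP-D3(BJ)/def2-SVP in the gas phase, with geometries and harmonic frequencies of that level; in this class one molecule passes through the saddle point. The energy that vibrations keep at absolute zero, the zero-point energy, differs between starting point and saddle point: that difference is added to the electronic barrier. The electronic barrier of this step, 66.4 kcal/mol, becomes 63.6 kcal/mol with zero-point energy: the correction amounts to -2.8 kcal/mol. Over 101 counted steps of the class: a median correction of -3.2 kcal/mol, -4.4 kcal/mol to -2.2 kcal/mol for four in five; this step's correction lies inside that range. With 3.2 kcal/mol taken off, the electronic barrier met the barrier with zero-point energy within 1.2 kcal/mol in at least four of five counted steps; the same serves for a further step of the class. On this step the rule predicts 63.2 kcal/mol, the calculation finds 63.6 kcal/mol, 0.4 kcal/mol away, inside the margin.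

How often such an estimate holds was counted on some computed cases of the class; for further cases it may hold less often.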